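`CO[B:8](OC)[C@@H:7]1[CH:5]=[CH:3][CH:4]=[C:9]1C>>CO[B:8](OC)[C@H:5]1[CH:7]=[C:9](C)[CH:4]=[CH:3]1`

`CO[B:8](OC)[C@H:7]1[CH:5]=[CH:3][CH:4]=[C:9]1c1ccncc1>>CO[B:8](OC)[C@@H:5]1[CH:7]=[C:9](c2ccncc2)[CH:4]=[CH:3]1`

Each of the two reactions drawn here, read from left to right, is a [1,5]-sigmatropic shift of a boryl group around a cyclopentadiene ring.

The one difference between the two structures is the group on C9: a methyl group in the methyl member, and a pyridine ring joined through the carbon opposite its nitrogen in the 4-pyridyl member. Everything else in the drawings is shared. Each reactant is a cyclopentadiene, a five-membered carbon ring running C7, C5, C3, C4, C9 and back to C7. C7 is the saturated ring carbon; it carries one hydrogen and the boryl group, whose boron B8 bears two methoxy groups. The ring double bonds are C5-C3 and C4-C9.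

In both reactions B8-C5 forms and B8-C7 breaks, so boron passes from C7 to its ring neighbour C5. In the ring, C7-C9 rises to a double bond and C3-C4 rises to a double bond, while C5-C3 drops to a single bond and C4-C9 drops to a single bond.

C9 makes and breaks no bond to boron. It is directly bonded to C7, the carbon that gives boron up, and C7 stands between it and C5, the carbon that takes boron on. The varied group is therefore on a ring atom next to a reacting carbon.

The products are again cyclopentadienes, each an isomer of its reactant: C5 is now the saturated ring carbon, with its hydrogen and the boryl group, and C9 still carries the varied group.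

The barriers are given in electronic energy, in the gas phase; each structure is the one optimised at B3LYP-D3(BJ)/def2-SVP, whatever the level of its energy; the zero of both barriers is the reactant at its lowest located minimum; no lower barrier is named where the two lie within 1.0 kcal/mol.

At B3LYP-D3(BJ)/def2-SVP the calculation gives 15.9 kcal/mol for the methyl member and 14.8 kcal/mol for the 4-pyridyl member: the two lie 1.1 kcal/mol apart, and the 4-pyridyl member has the lower barrier.

At ωB97M-V/def2-TZVP the barrier is 15.8 kcal/mol for the methyl member and 14.4 kcal/mol for the 4-pyridyl member; the 4-pyridyl member's is the lower by 1.4 kcal/mol.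

Going from B3LYP-D3(BJ)/def2-SVP to ωB97M-V/def2-TZVP, the barrier of the methyl member moves by -0.1 kcal/mol, that of the 4-pyridyl member by -0.4 kcal/mol; the 4-pyridyl member's barrier less the methyl member's makes a gap of -1.1 kcal/mol before the change and of -1.4 kcal/mol after, a move of 0.3 kcal/mol.

For the 71 pairs counted in this class, which 53 reactions make up, by size, the median move is 0.6 kcal/mol for a barrier and 0.6 kcal/mol for a gap, and eight gaps of ten move by 0.9 kcal/mol or less; of the 45 pairs whose gap is called at B3LYP-D3(BJ)/def2-SVP, the order at ωB97M-V/def2-TZVP is the same in 31, the reverse in none and too close to call in 14; this pair is one of those counted.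

Turning to a further pair of the class, the gap at B3LYP-D3(BJ)/def2-SVP carries over to ωB97M-V/def2-TZVP as it is, within 0.9 kcal/mol in eight cases of ten; a barrier's own median move, 0.6 kcal/mol, does not exceed a gap's 0.6 kcal/mol; none of these numbers says how accurate either level is.

Worked on this pair: a move of 0.3 kcal/mol, within the allowance of 0.9 kcal/mol; the order of the two holds, with the 4-pyridyl member the lower at B3LYP-D3(BJ)/def2-SVP as at ωB97M-V/def2-TZVP.

How often such an estimate holds was counted on some computed cases of the class; for further cases it may hold less often.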